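`C=[C:1]([NH:4]N)[CH:3](C)[CH:7]=O`

I start from the bonds. N4-C7 forms. C3-C7 breaks. N4-C1 breaks. C3-C1 rises to a double bond. That is the whole list, and I want to see it in the structure.

The reactant is `C=[C:1]([NH:4]N)[CH:3](C)[CH:7]=O`. C1 is one end of a terminal double bond. It also carries N4, and N4 carries a second nitrogen. C1 is bonded to C3. C3 bears a methyl group, a hydrogen and the aldehyde carbon C7. So the chain reads N4, C1, C3, C7, and a new link from N4 to C7 closes a ring. The reacting atoms form a ring of four atoms at the transition state: C1, C3, C7, N4.

Now the products. One is `C=[C:1]=[CH:3]C`. C1 stands there between two double bonds, one drawn from the start, one new to C3. The other is `N[NH:4][CH:7]=O`. There N4 holds the formyl carbon C7 and keeps its nitrogen neighbour. The formyl group has moved from carbon to nitrogen, and the molecule has split in two.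

My questions. Where on the path does the transition state lie? How far have the bonds at C7 come there? How high is the barrier?

I need conventions before I read any number. For the bonds, bond orders are Wiberg bond orders in the IAO basis. For the energies, what follows is electronic energy at B3LYP-D3(BJ)/def2-SVP in the gas phase wherever nothing else is named, with each barrier counted from the minimum at the reactant end of the path.

I begin at the reactant end of the path. What I look at is the gap between N4 and C7, and the state of the two bonds that have to go. In the calculation, at 1% of the stretch of the path in which the bonds change the electronic energy at B3LYP-D3(BJ)/def2-SVP in the gas phase is 10.9 kcal/mol above the minimum at the reactant end of the path, with N4-C7 at 2.27 Å (bond order 0.12), C3-C7 at 1.54 Å (0.94), N4-C1 at 1.41 Å (1.07).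

Next I ask where each bond crosses its midpoint. I take them one by one, in the order of my list. For the new bond, N4-C7 reaches half of its change at 48% of the stretch of the path in which the bonds change. For the carbon-carbon bond, C3-C7 reaches half of its change at 62% of that stretch. For the bond from nitrogen to the alkene carbon, N4-C1 reaches half of its change at 66% of that stretch.

Now the saddle point. Where is it? On the computed path, the transition state comes at 71% of that stretch. By the bond orders, judged by how far the bond changes have come, the transition state is late. And the two bonds that meet at C7? There, at the transition state, C3-C7 and N4-C7 are about equally far along. Does the path pause anywhere? As computed, the path has a single stage.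

I step on to a point beyond the saddle. I look at the same three bonds again, and at what holds the two fragments. The optimised path shows that at 76% of the stretch of the path in which the bonds change the electronic energy at B3LYP-D3(BJ)/def2-SVP in the gas phase is 61.4 kcal/mol above the minimum at the reactant end of the path, with N4-C7 at 1.48 Å (bond order 0.89), C3-C7 at 2.31 Å (0.18), N4-C1 at 2.02 Å (0.28).

That leaves the height. The top of this path stands as a 63.1 kcal/mol barrier in electronic energy above the minimum at the reactant end of the path at B3LYP-D3(BJ)/def2-SVP in the gas phase. A second energy on the same geometries yields a 67.8 kcal/mol barrier in electronic energy above the minimum at the reactant end of the path at ωB97M-V/def2-TZVP//B3LYP-D3(BJ)/def2-SVP in the gas phase.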